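I read the structures before anything else. The step is `O=C(CN1CCN(c2ccccc2)CC1)Nc1n[nH]c2c1ccc[n:2]2.C[CH2:5][Br:9]>>C[CH2:5][n+:2]1cccc2c(NC(=O)CN3CCN(c4ccccc4)CC3)n[nH]c21.[Br-:9]`. N2 is the ring nitrogen of the six-membered ring in the fused bicycle, and it carries no hydrogen. One neighbour of N2 is a ring CH. The other is a fusion carbon, and that carbon is bonded to the hydrogen-bearing nitrogen of the five-membered ring. The amide side chain stands on the five-membered ring, with a phenyl group at its far end. On the other partner, C5 is a methylene carbon that carries a methyl group and Br9. N2-C5 forms and C5-Br9 breaks. In the product, N2 bears a positive charge and the bromide stands alone.

In kind, the step is an SN2 attack on an alkyl halide by a pyridine-type ring nitrogen.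

I now have two open questions. How high is the barrier of this step? And which number do I mean by the barrier, when one saddle point can be quoted in several ways? I need an energy here. Gas-phase electronic energy is meant, measured from the isolated molecules, if nothing else is said. The neural network potential OrbMol v2 produced both geometries and energies. My base number is a 30.7 kcal/mol barrier above the isolated molecules, in electronic energy. The barrier belongs to a single initial conformer.

Next I change the kind of energy, and the menu of kinds I have runs straight to free energy. The treatment of low modes after Grimme places each vibration's entropy between that of a harmonic oscillator and that of a free rotor, nearer the rotor the softer the vibration, and it keeps zero-point energy and enthalpy harmonic. The barrier from the separated molecules rises by 12.7 kcal/mol as free energy (low modes after Grimme, 1 atm and 298 K) takes the place of electronic energy. I write that down as a 43.4 kcal/mol barrier above the separated molecules, in free energy.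

Now I move the zero. Two partners give me two places to count from, and I take electronic energy again. The same saddle point now carries a 39.5 kcal/mol barrier above the complex of both partners, in electronic energy. Counting from the complex of both partners instead of the isolated molecules adds 8.8 kcal/mol to the electronic barrier. I finish with the free-energy count from this zero, which is a 39.6 kcal/mol barrier above the partners' complex, in free energy. The potential was trained to match ωB97M-V/def2-TZVPD.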